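In `C[Si](C)(C)[N:6]=[N+:2]=[N-:1]` a trimethylsilyl group sits on N6, the inner end of the azide chain; N2 stands in the middle with a formal positive charge, and N1 is the free end with a formal negative charge. In `COC[C:3]#[CH:4]` the triple bond joins C3, which bears the methoxymethyl group, to C4, which bears only a hydrogen.

Which atoms must meet? The product `COC[c:3]1[n:1][n:2][n:6]([Si](C)(C)C)[cH:4]1` has N6 bonded to C4 and N1 bonded to C3. So N6-C4 forms and N1-C3 forms, and the silyl group ends up next to the ring carbon that keeps its hydrogen. The drawn product is a ring of five atoms, three nitrogens and two carbons, with the methoxymethyl group still on C3.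

What does the crossing look like? At the saddle point the reacting atoms N6, N2, N1, C3 and C4 form a ring of five atoms. The saddle point and the minima on both sides were optimised at B3LYP-D3(BJ)/def2-SVP in the gas phase; all other levels named below are single points on those structures.

How high is the barrier, and what does each level make of it? A convention comes before any energy: energies are given in electronic energy at B3LYP-D3(BJ)/def2-SVP in the gas phase, unless something else is named, and a barrier is counted from the separated molecules. For the azide and the alkyne meeting in this way, the geometry's own level yields a barrier in electronic energy above the separated molecules at B3LYP-D3(BJ)/def2-SVP in the gas phase that comes to 15.0 kcal/mol.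

What remains when the dispersion term is left out? The answer is a barrier in electronic energy above the separated molecules at B3LYP/def2-SVP//B3LYP-D3(BJ)/def2-SVP in the gas phase that comes to 20.8 kcal/mol. What about the triple-zeta basis set with the same functional? Here the result is a barrier in electronic energy above the separated molecules at B3LYP-D3(BJ)/def2-TZVP//B3LYP-D3(BJ)/def2-SVP in the gas phase that comes to 18.8 kcal/mol.

What do the other functionals say of the same crossing? One of them returns a barrier in electronic energy above the separated molecules at M06-2X/def2-TZVP//B3LYP-D3(BJ)/def2-SVP in the gas phase that comes to 23.0 kcal/mol. Another returns a barrier in electronic energy above the separated molecules at PBE0-D3(BJ)/def2-TZVP//B3LYP-D3(BJ)/def2-SVP in the gas phase that comes to 17.8 kcal/mol. The remaining one has a barrier in electronic energy above the separated molecules at ωB97X-D/def2-SVP//B3LYP-D3(BJ)/def2-SVP in the gas phase that comes to 19.0 kcal/mol.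

How much energy separates the triazole from its two components? The geometry's own level finds a reaction energy in electronic energy between the separate, relaxed molecules of the two sides at B3LYP-D3(BJ)/def2-SVP in the gas phase that comes to -69.0 kcal/mol. Among the single points, one has a reaction energy in electronic energy between the separate, relaxed molecules of the two sides at B3LYP-D3(BJ)/def2-TZVP//B3LYP-D3(BJ)/def2-SVP in the gas phase that comes to -60.7 kcal/mol, and another has a reaction energy in electronic energy between the separate, relaxed molecules of the two sides at M06-2X/def2-TZVP//B3LYP-D3(BJ)/def2-SVP in the gas phase that comes to -65.2 kcal/mol.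

How do the barriers stand against the geometry's own level? As for dispersion, at B3LYP-D3(BJ)/def2-SVP, in electronic energy, the D3(BJ) dispersion term lowers the barrier, counted from the separated molecules, by 5.8 kcal/mol. Set against B3LYP-D3(BJ)/def2-SVP, B3LYP-D3(BJ)/def2-TZVP//B3LYP-D3(BJ)/def2-SVP raises the barrier, counted from the separated molecules, by 3.7 kcal/mol, both in electronic energy in the gas phase. Set against B3LYP-D3(BJ)/def2-SVP, M06-2X/def2-TZVP//B3LYP-D3(BJ)/def2-SVP raises the barrier, counted from the separated molecules, by 7.9 kcal/mol, both in electronic energy in the gas phase. Set against B3LYP-D3(BJ)/def2-SVP, PBE0-D3(BJ)/def2-TZVP//B3LYP-D3(BJ)/def2-SVP raises the barrier, counted from the separated molecules, by 2.8 kcal/mol, both in electronic energy in the gas phase. Set against B3LYP-D3(BJ)/def2-SVP, ωB97X-D/def2-SVP//B3LYP-D3(BJ)/def2-SVP raises the barrier, counted from the separated molecules, by 4.0 kcal/mol, both in electronic energy in the gas phase.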